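Question: when the diene `N#C/[CH:8]=[CH:1]/[CH:5]=[CH2:2]` meets the thione `C[C:9](c1ncco1)=[S:6]`, what do the four computed paths share, where do they part, and what goes with the barrier on each?

The reacting atoms form a ring of six atoms in all four paths: C8, C1, C5 and C2 from the diene, C9 and S6 from the thione. Along the diene chain, C8 carries the cyano group and C2 is a methylene end. In the thione, C9 carries a methyl group and the oxazole ring, and S6 is bonded to C9 alone. Two bonds form, one at each end of the diene chain, and C9 and S6 can reach those ends in two orientations.

One orientation puts sulfur on C8, the end with the cyano group: `N#C/[CH:8]=[CH:1]/[CH:5]=[CH2:2].C[C:9](c1ncco1)=[S:6]>>C[C@:9]1(c2ncco2)[CH2:2][CH:5]=[CH:1][C@@H:8](C#N)[S:6]1`. Here C2-C9 and C8-S6 are the new bonds, and its two paths go by the names endo sulfur at more-substituted end and exo sulfur at more-substituted end. The other orientation puts sulfur on C2, the methylene end: `N#C/[CH:8]=[CH:1]/[CH:5]=[CH2:2].C[C:9](c1ncco1)=[S:6]>>C[C@:9]1(c2ncco2)[C@@H:8](C#N)[CH:1]=[CH:5][CH2:2][S:6]1`. Here C8-C9 and C2-S6 are the new bonds, and its two paths go by the names endo sulfur at less-substituted end and exo sulfur at less-substituted end. In either orientation C9-S6 drops to a single bond, C2-C5 and C1-C8 drop to single bonds, and C5-C1 rises to a double bond. Each drawn product is a six-membered ring with sulfur in it. The endo and the exo path of one orientation join the same atoms and end in drawn products that differ in configuration.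

For the analysis below, charges are IAO charges and bond orders are Wiberg bond orders in the IAO basis, at B3LYP-D3(BJ)/def2-SVP. Three things stay open. How far has each new bond come at its transition state? How high is each barrier? Which charges at the transition state go with those barriers?

As for the place of the saddle point on each path, the transition state is early in all four paths. Take the endo path with sulfur on C8. C2-C9 has made 38% of its change in bond order at the transition state of the endo sulfur at more-substituted end path, and C8-S6 has made 39% of its change in bond order. Its exo partner has the same two new bonds. C2-C9 has made 37% of its change in bond order at the transition state of the exo sulfur at more-substituted end path, and C8-S6 has made 40% of its change in bond order. With sulfur on C2, the endo path has C8-C9 and C2-S6 as its new bonds. C8-C9 has made 18% of its change in bond order at the transition state of the endo sulfur at less-substituted end path, and C2-S6 has made 57% of its change in bond order. The exo partner of that path has the same pair. C8-C9 has made 15% of its change in bond order at the transition state of the exo sulfur at less-substituted end path, and C2-S6 has made 56% of its change in bond order.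

For the barriers, what follows is electronic energy at ωB97M-V/def2-TZVP on geometries from B3LYP-D3(BJ)/def2-SVP in the gas phase, with each barrier counted from the separated molecules, wherever nothing else is named. In rising order of the barrier in electronic energy above the separated molecules at ωB97M-V/def2-TZVP//B3LYP-D3(BJ)/def2-SVP in the gas phase: the exo sulfur at less-substituted end path, 9.1 kcal/mol; the endo sulfur at less-substituted end path, 12.1 kcal/mol; the endo sulfur at more-substituted end path, 13.9 kcal/mol, and the exo sulfur at more-substituted end path, 14.0 kcal/mol, about the same. Between the two paths with sulfur on C2, the exo sulfur at less-substituted end path is favoured over the endo sulfur at less-substituted end path, of the paths computed. The barrier in electronic energy above the separated molecules at ωB97M-V/def2-TZVP//B3LYP-D3(BJ)/def2-SVP in the gas phase of the exo sulfur at less-substituted end path lies 3.0 kcal/mol below that of the endo sulfur at less-substituted end path. Across the two exo paths, the barrier in electronic energy above the separated molecules at ωB97M-V/def2-TZVP//B3LYP-D3(BJ)/def2-SVP in the gas phase of the exo sulfur at less-substituted end path lies 4.9 kcal/mol below that of the exo sulfur at more-substituted end path. For the overall step, in rising order of the reaction energy in electronic energy between the separate, relaxed molecules of the two sides at ωB97M-V/def2-TZVP//B3LYP-D3(BJ)/def2-SVP in the gas phase: the endo sulfur at more-substituted end path, -36.2 kcal/mol, and the endo sulfur at less-substituted end path, -35.8 kcal/mol, and the exo sulfur at less-substituted end path, -35.8 kcal/mol, about the same; the exo sulfur at more-substituted end path, -34.2 kcal/mol.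

Which of the two new bonds has come further at each transition state? With sulfur on C8, C8-S6 and C2-C9 are about equally far along at the transition state of the endo sulfur at more-substituted end path, and C8-S6 and C2-C9 are about equally far along at the transition state of the exo sulfur at more-substituted end path. With sulfur on C2, C2-S6 is further along than C8-C9 at the transition state of the endo sulfur at less-substituted end path, and at the transition state of the exo sulfur at less-substituted end path, C2-S6 is further along than C8-C9.

Two atoms of the thione remain, and the next question is their charge at each saddle point. S6 carries -0.04 e on S6 at the transition state of the endo sulfur at more-substituted end path and -0.02 e on S6 at the transition state of the exo sulfur at more-substituted end path. With sulfur on C2, S6 carries 0.12 e on S6 at the transition state of the endo sulfur at less-substituted end path and 0.14 e on S6 at the transition state of the exo sulfur at less-substituted end path. At C9, in rising order of the charge on C9 at the transition state: the exo sulfur at less-substituted end path, -0.13 e, and the endo sulfur at less-substituted end path, -0.12 e, about the same; the exo sulfur at more-substituted end path, -0.09 e, and the endo sulfur at more-substituted end path, -0.08 e, about the same. Does the charge on C9 at the transition state go along with the barrier?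

Among the four paths, in every pair that differs in both, the lower barrier in electronic energy above the separated molecules at ωB97M-V/def2-TZVP//B3LYP-D3(BJ)/def2-SVP in the gas phase goes with the more negative charge on C9 at the transition state; in one further pair the barrier differs though that charge does not.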